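On the left of `COC(=O)[C:7](=[O:3])[CH2:8][Si:4](C)(C)C>>COC(=O)[C:7]([O:3][Si:4](C)(C)C)=[CH2:8]` stands a methyl ester whose carbonyl carbon is joined directly to a ketone carbon, C7; a methylene carbon, C8, links that ketone to a trimethylsilyl group. The step drawn here, read from left to right, is a 1,3-shift of a silyl group from carbon to oxygen.

The reactant holds two adjacent carbonyl groups in an open chain. C7 bears O3 by a double bond, and single bonds to C8 and the ester carbon. C8 bears two hydrogens besides C7 and Si4. Si4 bears C8 and three methyl groups, and the three methyl groups remain on silicon in the product. O3 is bonded to C7 alone, and a path of three bonds, Si4-C8, C8-C7 and C7-O3, separates it from silicon.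

Si4-O3 forms and Si4-C8 breaks. C8-C7 rises to a double bond, and C7-O3 drops to a single bond. The ester group takes no part in these changes: its carbonyl, its methoxy oxygen and its methyl group are drawn alike on both sides. No atom is gained or lost, so reactant and product are isomers, and neither side carries a formal charge.

The product is a silyl enol ether. New in it are the oxygen-silicon bond at O3 and the terminal carbon-carbon double bond, which stands next to the ester carbonyl; C8 is now a methylene end with two hydrogens, and the ketone is gone.

Gas phase, electronic energies, barriers from the reactant at its lowest located minimum; the geometries come from B3LYP-D3(BJ)/def2-SVP. From M06-2X/def2-TZVP to ωB97M-V/def2-TZVP this step's barrier goes from 34.7 kcal/mol to 33.9 kcal/mol: by -0.8 kcal/mol. The 83 steps of its class computed alike show -0.6 kcal/mol in the median for that change, eight of ten between -0.9 kcal/mol and -0.4 kcal/mol: this step lies inside that span. What to allow for on a next step of this class computed alike: 0.3 kcal/mol around the barrier at M06-2X/def2-TZVP with the class's median added, as in eight of ten or more of these steps. On this step itself 34.7 kcal/mol with the median added gives 34.1 kcal/mol, 0.2 kcal/mol from the 33.9 kcal/mol at ωB97M-V/def2-TZVP: within that allowance; without the median added the miss is 0.8 kcal/mol; this step is itself among the 83 steps counted.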